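A: Start with `COC(OC)[C:8]#[N+:7][CH-:2][C:6](C1CC1)=[O:5]`. C8 carries the dimethoxymethyl group and is triple-bonded to N7. N7 holds the formal positive charge. C2, next to N7, holds the formal negative charge and one hydrogen. C6 is bonded to C2, bears the cyclopropyl group and is double-bonded to O5.

B: And where does it go?

A: To `COC(OC)[c:8]1[n:7][cH:2][c:6](C2CC2)[o:5]1`. The dimethoxymethyl group stays on C8, the cyclopropyl group stays on C6, and C2 keeps its hydrogen.

B: Which atoms does the new bond join, and what lies between them along the chain?

A: C8-O5 forms, and C6, C2 and N7 lie between those two atoms. C6-O5 drops to a single bond, C8-N7 drops from a triple to a double bond, and C2-C6 gains double-bond character. The drawn product holds a five-membered ring with one nitrogen and one oxygen in it, and both formal charges are gone.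

A: As drawn, from left to right, this step is a ring closure of a C-acyl nitrile ylide to an oxazole.

B: That leaves three open questions. How high is the barrier, from which point is it counted, and what happens to the number when the level changes?

A: Terms before any number: here the level is ωB97M-V/def2-TZVP//B3LYP-D3(BJ)/def2-SVP in the gas phase, energies are told in electronic energy and a barrier is measured from the reactant at its lowest located minimum, save where something else is named. The closure faces a barrier of 2.2 kcal/mol above the reactant at its lowest located minimum, in electronic energy at ωB97M-V/def2-TZVP//B3LYP-D3(BJ)/def2-SVP in the gas phase.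

B: That count has one zero. The path itself begins at a minimum of its own. What does a count from there give?

A: Counted from that end of the path, the closure has a barrier of 3.0 kcal/mol above the minimum at the reactant end of the path, in electronic energy at ωB97M-V/def2-TZVP//B3LYP-D3(BJ)/def2-SVP in the gas phase.

B: Now keep the structures and the zero, and change the level. What comes out?

A: One set of structures, the saddle point and the minima on both sides as optimised at B3LYP-D3(BJ)/def2-SVP, gives a barrier in electronic energy above the reactant at its lowest located minimum in the gas phase of 3.9 kcal/mol at B3LYP-D3(BJ)/def2-SVP, 3.4 kcal/mol at B3LYP/6-31G(d), 3.0 kcal/mol at B3LYP-D3(BJ)/6-31G(d), 3.9 kcal/mol at B3LYP-D3(BJ)/def2-TZVP and 2.2 kcal/mol at ωB97M-V/def2-TZVP.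

B: And how does each compare with the level at which the geometries were optimised?

A: Going from B3LYP-D3(BJ)/def2-SVP to B3LYP/6-31G(d)//B3LYP-D3(BJ)/def2-SVP, in electronic energy in the gas phase, moves the barrier, counted from the reactant at its lowest located minimum, by 0.5 kcal/mol: the two values count as about the same. In the second comparison, going from B3LYP-D3(BJ)/def2-SVP to B3LYP-D3(BJ)/6-31G(d)//B3LYP-D3(BJ)/def2-SVP, in electronic energy in the gas phase, moves the barrier, counted from the reactant at its lowest located minimum, by 0.9 kcal/mol: the two values count as about the same. In the third, going from B3LYP-D3(BJ)/def2-SVP to B3LYP-D3(BJ)/def2-TZVP//B3LYP-D3(BJ)/def2-SVP, in electronic energy in the gas phase, moves the barrier, counted from the reactant at its lowest located minimum, by 0.0 kcal/mol: the two values count as about the same.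

B: Where does the step lead?

A: The closure ends with a -44.6 kcal/mol reaction energy between the minima at the two ends of the path, in electronic energy at ωB97M-V/def2-TZVP//B3LYP-D3(BJ)/def2-SVP in the gas phase. The same path shows a -37.4 kcal/mol reaction energy between the minima at the two ends of the path, in electronic energy at B3LYP-D3(BJ)/def2-SVP in the gas phase.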